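`C[CH:3]1C[C:4]1(C)[NH:9][C:1](=O)O`

Start with the drawing and trust nothing else. C4 carries a methyl group and the nitrogen N9, and C3 next to it carries a methyl group of its own; together with a methylene carbon they make a three-membered ring. N9 holds a hydrogen and the carboxyl carbon C1, which bears a carbonyl oxygen and a hydroxyl group. The step as drawn is `C[CH:3]1C[C:4]1(C)[NH:9][C:1](=O)O>>[H]/[N:9]=[C:4](/C)C[CH:3](C)[C:1](=O)O`. Reading the two sides against each other, C3-C1 forms, C4-C3 breaks, N9-C1 breaks, and C4-N9 rises to a double bond, so the ring is gone on the right.

From the structures the forecaster reasoned that the lone pair on N9 would push into C4 and that C4-C3 would give way. It expected C3 to take on carbanion-like character and attack C1. The forecaster reasoned that C3-C1 would start to form as the ring opened, before N9-C1 had lengthened much. The forecaster expected N9-C1 to cleave only once C1 had become quasi-tetrahedral. That sequence would make the path run in two stages through a single saddle. The forecaster judged that the transition state should be central. The forecaster reasoned that a ring bond and the carbon-nitrogen bond to C1 must both break with no outside activation, and it thought that opening the ring and forming the products would lower the cost.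

Now the calculation, point by point. Barriers are counted from the minimum at the reactant end of the path; unless something else is named they are given in electronic energy, in the gas phase, at B3LYP-D3(BJ)/def2-SVP. Bond orders are Wiberg bond orders in the IAO basis.

How far is C3 from C1 near the start of the stretch? 3% into the stretch of the path in which the bonds change, the electronic energy at B3LYP-D3(BJ)/def2-SVP in the gas phase stands at 34.5 kcal/mol above the minimum at the reactant end of the path; C3-C1 is 2.53 Å long (bond order 0.01), C4-C3 is 1.62 Å long (0.89), N9-C1 is 1.40 Å long (1.05).

What has become of N9-C1 further along? 50% into that stretch the energy stands at 84.3 kcal/mol; C3-C1 is 2.00 Å long (bond order 0.39), C4-C3 is 1.92 Å long (0.40), N9-C1 is 1.54 Å long (0.80).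

One caution: the point at 50% of that stretch is not the path's end: its energy stands 85.3 kcal/mol above the minimum at the product end of the path. The step has a reaction energy in electronic energy between the minima at the two ends of the path at B3LYP-D3(BJ)/def2-SVP in the gas phase that comes to -1.0 kcal/mol.

Where does the transition state lie? The transition state comes at 56% of the stretch of the path in which the bonds change. The blind forecast that the transition state would be central holds: judged by how far the bond changes have come at the transition state, 55% on average (under 40% early, over 60% late), the transition state is central; the per cent of the stretch says where it lies on the way, which is another measure.

Do C4-C3, C3-C1 and N9-C1 change together or one after the other? C4-C3 is half changed at 47% of the stretch of the path in which the bonds change, C3-C1 is half changed at 54% of that stretch, and N9-C1 is half changed at 63% of that stretch. As for the shape of the path, the blind forecast that the path would run in two stages does not hold: along the path the bonds change in one stage. On the pairing of C3-C1 with N9-C1, the forecast that C3-C1 would change before N9-C1 along the path has the numbers leaning its way: they put C3-C1 ahead, though not by enough on every measure for a firm call.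

How does the ring bond stand against the bond from nitrogen to C1 at the saddle? At the transition state, C4-C3 is further along than N9-C1.

How high is the barrier? The calculation gives a barrier of 83.6 kcal/mol in electronic energy above the minimum at the reactant end of the path at ωB97M-V/def2-TZVP//B3LYP-D3(BJ)/def2-SVP in the gas phase. The path itself carries a barrier of 86.3 kcal/mol in electronic energy above the minimum at the reactant end of the path at B3LYP-D3(BJ)/def2-SVP in the gas phase. The blind forecast of 47.0 kcal/mol for the barrier in electronic energy above the minimum at the reactant end of the path at B3LYP-D3(BJ)/def2-SVP in the gas phase lies 39.3 kcal/mol under the calculated value.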